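What happens in this step, `c1(C)cc(c(c(O)c1)Oc1c(O)c(O)cc(c1)C)Oc1c(OC[CH:2]=[CH2:4])[c:7]c(cc1O)C>>Oc1cc(C)cc(c1O)Oc1c(cc(C)cc1Oc1c2[c:7]([C@@H:2]([CH2:4])CO2)c(C)cc1O)O`, and how high is its barrier?

Let us begin with the bonds. One bond has to form, C2-C7, and the drawing shows no bond that breaks. C4-C2, a double bond in the reactant, becomes single in the product. What happens here is an attack of an aryl radical on an allyl group that makes a five-membered ring.

Now look at what surrounds the reacting atoms. C7 is the ring carbon that carries the radical as drawn. One of its ring neighbours bears a methyl group, and the other bears the ether oxygen of the allyl group. That oxygen is bonded to a methylene group, and the methylene group is bonded to C2. C2 carries one hydrogen and C4 carries two. The same ring also bears a hydroxyl group and a second ether oxygen, which ties on two further aryl rings. In the product, C4 is a methylene end that carries the radical.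

So two questions come up about the geometry. How far apart are C2 and C7 at the transition state? And how long is C4-C2 in that structure? The saddle point shows C2-C7 measuring 2.34 Å in the transition state and a C4-C2 distance of 1.34 Å in the transition state. Now set the other two pictures beside it. The reactant has C4-C2 of length 1.32 Å at the path's reactant end. The product has C4-C2 at 1.49 Å in the path's last minimum and a C2-C7 distance of 1.52 Å at the path's product end.

Next come the energies, and here barriers count from the starting minimum, in gas-phase electronic energy. Both geometries and energies were obtained with OrbMol v2 (a neural network potential). How high is the step? The calculation gives a barrier that comes to 3.7 kcal/mol. And where does the step finish? The two sides differ by a reaction energy that comes to -35.0 kcal/mol between the two end minima. One starting conformer stands behind the barrier. The potential was fitted to ωB97M-V with def2-TZVPD.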